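`O=[N+]([O-])c1cccc([C:8]#[CH:2])c1.C[S:9][OH:4]`

Read from the drawing, the alkyne carbon C8 bears a benzene ring with a nitro group in the meta position, its partner C2 bears one hydrogen, and in the sulfenic acid S9 bears a methyl group and O4, while O4 bears H4: `O=[N+]([O-])c1cccc([C:8]#[CH:2])c1.C[S:9][OH:4]>>C[S@@:9]([C:8](c1cccc([N+](=O)[O-])c1)=[CH2:2])=[O:4]`. The step drawn here, read from left to right, is a syn addition of a sulfenic acid to an alkyne over five centres, giving the vinyl sulfoxide.

S9 attaches to the ring-bearing carbon: C8-S9 forms. H4 passes from O4 to the other alkyne carbon: O4-H4 breaks and C2-H4 forms. C2 carries two hydrogens in the product, and C2-C8, drawn triple in the alkyne, is drawn double there. The sulfur-oxygen link, a single bond in the acid, is drawn as a double bond in the product, where O4 is terminal and carries no hydrogen. S9 is a stereocentre in the product, drawn in one configuration, with the methyl group, C8 and O4 as its substituents.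

Every barrier here is an electronic energy at B3LYP-D3(BJ)/def2-SVP; barriers are heights above the separated molecules; nothing was optimised in a solvent model: the gas-phase geometries are kept, and the energy in such a model is computed on them as they are. This step's barrier is 6.2 kcal/mol in the gas phase and 7.9 kcal/mol in a conductor-like polarizable continuum model of toluene, a shift of +1.7 kcal/mol with the change of medium. Among the steps counted for the class, 338 in all, eight of ten shifts lie from +1.4 kcal/mol to +2.1 kcal/mol, around a median of +1.8 kcal/mol; this step, itself counted, lies within that span. When a further step of the class is taken up, the class's rule gives that step's barrier in the conductor-like model of toluene as the one in the gas phase plus 1.8 kcal/mol; the margin on that is 0.4 kcal/mol, the farthest that the span runs from its median; that margin is on the change of medium alone. For the step at hand, 6.2 kcal/mol plus 1.8 kcal/mol gives 8.0 kcal/mol, and the calculation in the conductor-like model of toluene has 7.9 kcal/mol, and that leaves 0.1 kcal/mol, inside the margin; with nothing added the gap would be 1.7 kcal/mol.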